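Student: How high is the barrier for moving the hydroxymethyl carbon from one nitrogen-bearing carbon to the other in this amino imine, and what does the transition state look like?

Tutor: Let me begin with what a forecaster thought on seeing nothing but the two structures, `[H]/N=C/C(O)CC(N)CO` and `[H]/N=C/CC(O)C(N)CO`. The forecaster pictured a cyclic group transfer in which a carbon is one of the migrating pieces. The forecaster reasoned that such a carbon migration should be costly, because a carbon-carbon single bond would have to be stretched and the migrating carbon would have to be partly bonded to two centres at once. It reasoned that the short chain between the two ends would give little help. The two hydroxyl groups were expected to be spectators that would not ease the climb. The forecaster argued that the amine nitrogen would assist by pushing its lone pair toward the neighbouring carbon as the hydrogen leaves. The forecaster concluded that the barrier should lie in the range it thought proper to alkyl shifts in a neutral molecule without a medium around it.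

On the look of the transition state, the forecaster reasoned from the two ends of the step. Both sides carry one imine and one primary amine with the same kinds of substitution, so the forecaster expected almost no energy difference between them. From that the forecaster inferred that the saddle point should be central. It guessed one length for the stretched carbon-carbon bond and one for the still long new bond from nitrogen to hydrogen.

Now to the step itself, with labels: `[H]/[N:9]=[CH:8]/C(O)C[CH:3]([NH2:7])[CH2:5]O>>[H]/[N:7]=[CH:3]/CC(O)[CH:8]([NH2:9])[CH2:5]O`. Reading the drawn structures, C3-C5 breaks and C5-C8 forms, so the hydroxymethyl carbon C5 changes its partner. N7-H7 breaks and N9-H7 forms, so the hydrogen passes from the amine nitrogen to the imine nitrogen. C3-N7 rises to a double bond, and C8-N9 drops to a single bond. The reacting atoms C5, C3, N7, H7, N9 and C8 form a ring of six at the transition state. In the calculation, the path runs in one stage.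

Take the geometry before any energy. At the start, the optimised structure has a C3-C5 distance of 1.54 Å at the reactant end of the path. At the saddle point the same pair of atoms shows a C3-C5 distance of 2.33 Å at the transition state. The forecast of 2.10 Å for C3-C5 is 0.23 Å shorter than the calculated value. The new partner of C5 stands nearby, with a C5-C8 distance of 2.21 Å. Next comes the hydrogen. Its old bond is found as an N7-H7 distance of 1.17 Å, and its new one as an N9-H7 distance of 1.42 Å. On this length, the forecast of 1.30 Å for N9-H7 is 0.12 Å shorter than the calculated value and counts as a hit.

How far has each bond come? A word on the measures: the bond orders are of Wiberg's kind, in the IAO basis and the charges are IAO charges, at B3LYP-D3(BJ)/def2-SVP. For the carbon transfer, C3-C5 has covered 68% of the way to its product bond order at the transition state, while C5-C8 has covered 41% of the way to its product bond order. For the hydrogen transfer, N7-H7 has covered 36% of the way to its product bond order, and N9-H7 has covered 33% of the way to its product bond order. The two carbon-nitrogen bonds appear as C3-N7 with a bond order of 1.50 and C8-N9 with a bond order of 1.49. Over the whole ring, on average the four forming and breaking bonds stand at 45% of their change in bond order. As to where the saddle point lies between the two ends, the blind forecast that the transition state would be central holds: the transition state is central.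

The charge on the migrating carbon can be followed too. The calculation has C5 with a charge of -0.04 e at the reactant end of the path and then C5 with a charge of -0.18 e at the transition state.

That leaves the energies, and a convention for them: energies are given in electronic energy at ωB97M-V/def2-TZVP//B3LYP-D3(BJ)/def2-SVP in the gas phase, unless something else is named, and a barrier is counted from the minimum at the reactant end of the path. The two minima are linked by a reaction energy of -1.5 kcal/mol in electronic energy between the minima at the two ends of the path at ωB97M-V/def2-TZVP//B3LYP-D3(BJ)/def2-SVP in the gas phase. For the climb, two other functionals can be heard before the reference one. The geometry's own method yields a 65.8 kcal/mol barrier in electronic energy above the minimum at the reactant end of the path at B3LYP-D3(BJ)/def2-SVP in the gas phase. A second functional returns a 73.6 kcal/mol barrier in electronic energy above the minimum at the reactant end of the path at M06-2X/def2-TZVP//B3LYP-D3(BJ)/def2-SVP in the gas phase. The reference method arrives at a 74.8 kcal/mol barrier in electronic energy above the minimum at the reactant end of the path at ωB97M-V/def2-TZVP//B3LYP-D3(BJ)/def2-SVP in the gas phase. Regarding that height, the blind forecast of 55.0 kcal/mol for the barrier in electronic energy above the minimum at the reactant end of the path at ωB97M-V/def2-TZVP//B3LYP-D3(BJ)/def2-SVP in the gas phase lies 19.8 kcal/mol under the calculated value.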